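Which bonds change in the ring of six reacting atoms at the saddle point of `C[C@@H:7]([OH:9])[CH2:4][CH:3]=O>>C[CH:7]=[O:9].O=[C:3]=[CH2:4].[H][H]`, and what molecules does the step yield?

The steps classed with this one are steps that start from one molecule, taken from two public data sets and computed anew; they share one pattern of bonds with it: a hydrogen-hydrogen bond forms, a carbon-carbon bond breaks, a carbon-hydrogen bond breaks, a hydrogen-oxygen bond breaks, a carbon-carbon single bond becomes a double bond and a carbon-oxygen single bond becomes a double bond. For the class it counts which bonds change and which of them share an atom, nothing else in the molecule; no member has more than 8 non-hydrogen atoms.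

The ring at the saddle point runs from H9 through O9, C7, C4, C3 and H3 back to H9. The reactant `C[C@@H:7]([OH:9])[CH2:4][CH:3]=O` is a hydroxy aldehyde, an open chain of four carbons. C7 is a stereocentre and bears a methyl group, one hydrogen and the hydroxyl group O9-H9. C4 is a methylene group between C7 and C3. C3 is the aldehyde carbon and bears its oxygen and H3. The two hydrogens H9 and H3 thus start at opposite ends of the reacting chain, one on oxygen and one on carbon. Three bonds break: O9-H9, C7-C4 and C3-H3. The chain comes apart at C7-C4, and one molecule gives three. C7-O9 rises to a double bond in `C[CH:7]=[O:9]`, acetaldehyde, where C7 bears the methyl group and one hydrogen. C4-C3 rises to a double bond in `[CH2:4]=[C:3]=O`, ketene, where C3 bears its oxygen and C4 two hydrogens. H9-H3 forms as the one new bond, and that pair is `[H][H]`, molecular hydrogen.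

In this class one molecule passes through the saddle point; level, geometries and harmonic frequencies: B3LYP-D3(BJ)/def2-SVP, gas phase; both barriers count from the minimum at the reactant end of the path. Vibrations keep half a quantum each even at absolute zero: the zero-point energy; its change on the way to the saddle point goes into the barrier. This step's barrier: 72.8 kcal/mol in electronic energy, 66.3 kcal/mol with zero-point energy; the correction is -6.5 kcal/mol. In the 41 steps counted for this class the median correction is -7.3 kcal/mol, four in five from -8.4 kcal/mol to -6.2 kcal/mol; this step's correction lies inside that range. An estimate for a further step of the class: its electronic barrier with 7.3 kcal/mol taken off, give or take 1.1 kcal/mol; at least four counted steps in five bear that out. Here: 72.8 kcal/mol less 7.3 kcal/mol leaves 65.5 kcal/mol, against 66.3 kcal/mol computed: 0.8 kcal/mol apart, inside the margin. This step's electronic barrier is better taken from ωB97M-V/def2-TZVP, which on the same geometries gives 83.3 kcal/mol.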